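`COC(=O)[N-:3]/[N+:6](C)=[N:5]/C.COC(=O)[CH:9]=[CH2:1]>>COC(=O)[N:3]1[N:6](C)[N:5](C)[CH2:1][C@@H:9]1C(=O)OC`

`COC(=O)[N-:3]/[N+:6](C)=[N:5]/C.CC(=O)O[CH:9]=[CH2:1]>>COC(=O)[N:3]1[N:6](C)[N:5](C)[CH2:1][C@@H:9]1OC(C)=O`

Taken from left to right as drawn, the one reaction is a 1,3-dipolar cycloaddition of an azimine to an alkene and so is the other.

Both reactions start from the same azimine, a chain of three nitrogens in the order N3, N6, N5. N3 carries the formal negative charge and a methoxycarbonyl group of its own. N6 carries the formal positive charge and a methyl group, and N5 carries a methyl group and is double-bonded to N6. That group on N3 is present in both reactions and is not the one that varies.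

On the left-hand side of the methoxycarbonyl member, the azimine stands beside an alkene with a methylene end, C1, and a second carbon, C9, which bears one hydrogen and a methoxycarbonyl group. On the left-hand side of the acetoxy member, the alkene has the same methylene end, and C9 bears one hydrogen and an acetoxy group.

The right-hand side of each reaction is one neutral molecule built around a five-membered ring of three nitrogens and two carbons. Two new bonds appear there, N5-C1 and N3-C9. N5-N6 drops to a single bond, C1-C9 drops to a single bond, and the two formal charges are gone.

The one changed group stands on C9, an atom whose bonds change. The methoxycarbonyl group is attached through its carbonyl carbon, the acetoxy group through an oxygen. On the left-hand side, C9 is an alkene carbon; on the right-hand side, it is the ring carbon bonded to N3 and C1.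

Either member's reaction energy is a difference between the separate, relaxed molecules of the two sides: right-hand side less left-hand side; only the level changes; the reaction energies stay electronic and in the gas phase; a difference of 1.0 kcal/mol or less is too close to call; above that, the lower reaction energy is the more negative or less positive one; the structures of reactants and products were optimised once, at B3LYP-D3(BJ)/def2-SVP, and both levels use them.

At B3LYP-D3(BJ)/def2-SVP, -46.7 kcal/mol is computed as the reaction energy of the methoxycarbonyl member, -50.1 kcal/mol as that of the acetoxy member: the acetoxy member is lower in reaction energy by 3.4 kcal/mol.

The methoxycarbonyl member has a reaction energy of -48.6 kcal/mol at ωB97M-V/def2-TZVP, the acetoxy member one of -53.1 kcal/mol, so that the acetoxy member lies 4.5 kcal/mol lower.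

Subtracting the methoxycarbonyl member's reaction energy from the acetoxy member's gives the energy of a formal exchange: the acetoxy member's reaction forwards, the methoxycarbonyl member's backwards.

On going from B3LYP-D3(BJ)/def2-SVP to ωB97M-V/def2-TZVP the reaction energy of the methoxycarbonyl member shifts by -1.9 kcal/mol, the one of the acetoxy member by -3.0 kcal/mol; with its sign, the difference is -3.4 kcal/mol before and -4.5 kcal/mol after the change, 1.1 kcal/mol apart.

For 289 pairs from 214 reactions of the class, signs aside, the median is 1.4 kcal/mol for a reaction energy's shift and 0.8 kcal/mol for a difference's change, and 1.4 kcal/mol bounds the change in eight pairs out of ten; a lower member can be named at B3LYP-D3(BJ)/def2-SVP in 224 pairs: at ωB97M-V/def2-TZVP the same member is lower in 203, the other in none, and the call is too close in 21; this pair is part of that count.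

In the case of one more pair from this class, take the difference as it stands at B3LYP-D3(BJ)/def2-SVP and use that value at ωB97M-V/def2-TZVP: eight pairs out of ten stay within 1.4 kcal/mol; the ranking is kept in 203 of 224 ranked pairs; one reaction energy alone shifts by 1.4 kcal/mol in the median, more than the 0.8 kcal/mol of a difference but short of double; agreement between the two settings is counted; the accuracy of either level is a separate matter.

This pair's own difference changes by 1.1 kcal/mol between the two settings, within the rule's 1.4 kcal/mol; the ranking is the same both times: the acetoxy member lies lower at B3LYP-D3(BJ)/def2-SVP and at ωB97M-V/def2-TZVP.

How often such an estimate holds was counted on some computed cases of the class; for further cases it may hold less often.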